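`CN(C)[C:4](=[S:9])[O:6][CH2:7]/[CH:3]=[CH:5]/Br`

We have two bonds to settle on this board: S9-C5 has to form and O6-C7 has to break, in the step `CN(C)[C:4](=[S:9])[O:6][CH2:7]/[CH:3]=[CH:5]/Br>>CN(C)[C:4]([S:9][C@H:5](Br)[CH:3]=[CH2:7])=[O:6]`. As drawn, from left to right, this step is a [3,3] rearrangement of an O-allylic thiono compound to the S-allylic thiolo compound, drawn as one step.

Let us read the structures slowly. In the reactant, C4 carries the dimethylamino group, a double bond to S9 and a single bond to O6. O6 is joined to the methylene carbon C7, C7 is joined to C3, and C3 has a double bond to C5, which bears the bromine. In the product, C5 holds both the bromine and S9. Across the drawing, C4-O6 rises to a double bond and S9-C4 drops to a single bond. C7-C3 rises to a double bond and C3-C5 drops to a single bond. At the saddle point the six reacting atoms form a ring, a chair: they lie roughly as in the chair form of cyclohexane, not as in its boat form.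

What is open? How high does that saddle point stand? From which starting point do we count? How does the number move when we change the level on the same geometries? What does a continuum medium do to it? And where does the step end?

We agree on our terms: unless something else is named, an energy here is an electronic energy at ωB97M-V/def2-TZVP on geometries from B3LYP-D3(BJ)/def2-SVP in the gas phase and a barrier is counted from the reactant at its lowest located minimum. The calculation finds a barrier that comes to 35.4 kcal/mol in electronic energy above the reactant at its lowest located minimum at ωB97M-V/def2-TZVP//B3LYP-D3(BJ)/def2-SVP in the gas phase. A second starting point is the minimum at the reactant end of the path, and from there we write down a barrier that comes to 35.4 kcal/mol in electronic energy above the minimum at the reactant end of the path at ωB97M-V/def2-TZVP//B3LYP-D3(BJ)/def2-SVP in the gas phase.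

Now we hold the structures still and change the level. One set of structures, the saddle point and the minima on both sides as optimised at B3LYP-D3(BJ)/def2-SVP, gives a barrier in electronic energy above the reactant at its lowest located minimum in the gas phase of 29.4 kcal/mol at B3LYP-D3(BJ)/def2-SVP, 37.8 kcal/mol at M06-2X/6-31G(d), 36.9 kcal/mol at ωB97X-D/def2-SVP and 35.4 kcal/mol at ωB97M-V/def2-TZVP. We set two of these against the level of the geometry. From B3LYP-D3(BJ)/def2-SVP to M06-2X/6-31G(d)//B3LYP-D3(BJ)/def2-SVP the barrier, counted from the reactant at its lowest located minimum, rises by 8.4 kcal/mol; both barriers are in electronic energy in the gas phase. Alongside it, from B3LYP-D3(BJ)/def2-SVP to ωB97X-D/def2-SVP//B3LYP-D3(BJ)/def2-SVP the barrier, counted from the reactant at its lowest located minimum, rises by 7.5 kcal/mol; both barriers are in electronic energy in the gas phase.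

We add the continuum media now, at the level of the geometry. Going from the gas phase to a conductor-like polarizable continuum model of acetonitrile at B3LYP-D3(BJ)/def2-SVP, in electronic energy, lowers the barrier, counted from the reactant at its lowest located minimum, by 1.5 kcal/mol. With the other model of that medium, going from the gas phase to the SMD (solvation model based on density) continuum model of acetonitrile at B3LYP-D3(BJ)/def2-SVP, in electronic energy, lowers the barrier, counted from the reactant at its lowest located minimum, by 1.2 kcal/mol. We turn to the second medium on our list. Going from the gas phase to a conductor-like polarizable continuum model of toluene at B3LYP-D3(BJ)/def2-SVP, in electronic energy, moves the barrier, counted from the reactant at its lowest located minimum, by 0.8 kcal/mol: the two values count as about the same. With its other model, going from the gas phase to the SMD (solvation model based on density) continuum model of toluene at B3LYP-D3(BJ)/def2-SVP, in electronic energy, moves the barrier, counted from the reactant at its lowest located minimum, by 0.4 kcal/mol: the two values count as about the same.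

That leaves the far end of the path. The step has a -9.2 kcal/mol reaction energy in electronic energy between the minima at the two ends of the path at B3LYP-D3(BJ)/def2-SVP in the gas phase. The step has a -10.9 kcal/mol reaction energy in electronic energy between the minima at the two ends of the path at ωB97M-V/def2-TZVP//B3LYP-D3(BJ)/def2-SVP in the gas phase.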